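`N#CC[N:3]=[N+:5]=[N-:9].CC(=O)OC[C:4]1=[CH:8]CCC1`

Notes to self, so I can rebuild this step from the drawing alone. Start with the azide. N3 is the nitrogen carrying the substituent, a methylene that bears the cyano group. N5 is the middle nitrogen, with the plus charge as drawn, and N9 is the terminal nitrogen, with the minus charge. Now the alkene partner. C4 is the ring carbon of the double bond that carries the side arm, a methylene whose oxygen belongs to an acetate ester. C8 is the other carbon of the double bond and holds one hydrogen. Three ring methylenes link C8 back to C4, and the carbocycle has five ring atoms.

Here is the reaction as drawn: `N#CC[N:3]=[N+:5]=[N-:9].CC(=O)OC[C:4]1=[CH:8]CCC1>>CC(=O)OC[C@:4]12CCC[C@H:8]1[N:3](CC#N)[N:5]=[N:9]2`.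

The step drawn here, read from left to right, is a 1,3-dipolar cycloaddition of an azide to an alkene.

Reading the bonds off the drawing: two bonds form, N3-C8 and N9-C4. So the substituted nitrogen goes to the carbon with the hydrogen, and the terminal nitrogen goes to the carbon with the ester arm. C8-C4 drops to a single bond, and N3-N5 drops to a single bond. N5 takes no new partner. The product carries no formal charges, and C4 and C8 are both stereocentres in it.

Conventions for everything below. The level is B3LYP-D3(BJ)/def2-SVP in the gas phase, the energies are given in electronic energy and a barrier is counted from the complex of the two partners, unless something else is named. Charges are IAO charges and bond orders are Wiberg bond orders in the IAO basis.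

The atoms to watch are N3 and C8, and N9 and C4. 2% into the stretch of the path in which the bonds change, the electronic energy at B3LYP-D3(BJ)/def2-SVP in the gas phase stands at 8.9 kcal/mol above the complex of the two partners; N3-C8 is 2.57 Å long (bond order 0.06), N9-C4 is 2.61 Å long (0.05).

How high is the climb? The calculation gives a 15.2 kcal/mol barrier at B3LYP-D3(BJ)/def2-SVP in the gas phase, in electronic energy, above the complex of the two partners. Beside it stands a 20.2 kcal/mol barrier at ωB97M-V/def2-TZVP//B3LYP-D3(BJ)/def2-SVP in the gas phase, in electronic energy, above the complex of the two partners.

Where on the path does the transition state lie? 38% of the stretch of the path in which the bonds change lies before the transition state.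

How far have the two forming bonds come at that point? Early or late is judged here by the bond orders: on average the two forming bonds have come 30% of their way at the transition state (early under 40%, late over 60%), which makes it early; the place on the way, in per cent of the stretch, is a second measure.

The path runs in one stage.

Beyond the transition state, look again at N3 and C8, and at N9 and C4. 75% into the stretch of the path in which the bonds change, the electronic energy at B3LYP-D3(BJ)/def2-SVP in the gas phase stands at 0.8 kcal/mol above the complex of the two partners; N3-C8 is 1.86 Å long (bond order 0.69), N9-C4 is 1.78 Å long (0.75).

From the point at 75% of that stretch the energy has 29.4 kcal/mol yet to fall to the minimum at the product end of the path. In the calculation, the step comes out at a -28.6 kcal/mol reaction energy at B3LYP-D3(BJ)/def2-SVP in the gas phase, in electronic energy, between the minima at the two ends of the path.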